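You start from the drawing and from the groups on the reacting atoms: `C/[N:1]=[N+:9](\C)[N-:6]c1ccccc1.[CH:8]#[CH:7]>>C[N:1]1[N:9](C)[N:6](c2ccccc2)[CH:7]=[CH:8]1`. The step drawn here, read from left to right, is a 1,3-dipolar cycloaddition of an azimine to an alkyne. What sits at the reacting atoms? In the azimine the chain of nitrogens runs N1, N9, N6. N1 carries a methyl group and a double bond to N9. N9 carries a second methyl group and the formal positive charge. N6 carries the phenyl group and the formal negative charge. The alkyne brings C7 and C8, joined by a triple bond, each with one hydrogen. Which bonds must change? Two bonds form: N1-C8 at the methyl-bearing end of the chain and N6-C7 at the phenyl-bearing end. N1-N9 drops to a single bond, and C8-C7 drops to a double bond. What does the product look like? It is a ring of five atoms, with the three nitrogens in a row and C7 and C8 closing the loop, and N9 and N6 carry no formal charge in it. Every barrier here is an electronic energy at B3LYP-D3(BJ)/def2-SVP; a barrier is counted from the separated molecules; the geometries are those optimised in the gas phase, and a solvent model enters by single-point energies on them. This step's barrier stands at 8.3 kcal/mol in the gas phase and at 12.1 kcal/mol in a conductor-like polarizable continuum model of acetonitrile; the shift with the change of medium is +3.8 kcal/mol. Looking at all 406 counted steps of this class, the same change of medium shifts the barrier by +3.6 kcal/mol in the median, and by +1.4 kcal/mol to +5.9 kcal/mol in eight of ten; this step, itself counted, lies within that span. Should a further step of the class come up, add 3.6 kcal/mol to the value in the gas phase, and the result estimates that step's barrier in the conductor-like model of acetonitrile; that estimate has a margin of 2.3 kcal/mol (so far does the span reach from its median); no error of a continuum model is in that margin, only the spread of the shift; at 2.3 kcal/mol the margin is over half of the median's 3.6 kcal/mol: the rule says which way the barrier shifts rather than how far. Taking this step as the case, 8.3 kcal/mol plus 3.6 kcal/mol is 11.9 kcal/mol, and the calculation in the conductor-like model of acetonitrile has 12.1 kcal/mol, and that leaves 0.2 kcal/mol, inside the margin; with nothing added the gap would be 3.8 kcal/mol.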